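Question: how does the step `COC(=O)C[N+:1](=[CH2:2])[O-:4].[CH:9]#[CH:5]>>COC(=O)C[N:1]1[CH2:2][CH:9]=[CH:5][O:4]1` run along its path, and where on that path does its transition state lie?

In `COC(=O)C[N+:1](=[CH2:2])[O-:4]`, N1 carries the formal positive charge and O4 the formal negative charge. N1 has three neighbours: C2 through a double bond, O4 through a single bond, and a methylene group that links it to the methyl ester group. The ester group thus sits one carbon away from N1, on the side chain, and it stands on neither of the atoms that take up new bonds. C2 is a bare methylene end with two hydrogens, and O4 is bonded to N1 alone. In `[CH:9]#[CH:5]`, C9 and C5 share a triple bond and each bears one hydrogen, with no other group on either carbon.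

Read off the two sides of the arrow, two bonds form: C2-C9 and O4-C5. C2-N1 drops to a single bond. C9-C5 is triple on the left and double on the right, and N1-O4 is drawn single on both sides. The product `COC(=O)C[N:1]1[CH2:2][CH:9]=[CH:5][O:4]1` holds a five-membered ring. Going round it from N1, the ring runs through C2, C9, C5 and O4 back to N1. The side chain with its ester group stays on N1 as drawn, and the formal charges of N1 and O4 are gone on the right.

As drawn, from left to right, this step is a 1,3-dipolar cycloaddition of a nitrone to an alkyne.

Two conventions apply from here on. The level is B3LYP-D3(BJ)/def2-SVP in the gas phase, the energies are given in electronic energy and a barrier is counted from the complex of the two partners, unless something else is named. Charges are IAO charges and bond orders are Wiberg bond orders in the IAO basis.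

The path has a single stage. The pairs to look at are C2 with C9 and O4 with C5. 3% of the way along the stretch of the path in which the bonds change, the electronic energy at B3LYP-D3(BJ)/def2-SVP in the gas phase lies 5.8 kcal/mol above the complex of the two partners; C2-C9 measures 2.67 Å (bond order 0.07), O4-C5 measures 2.48 Å (0.07).

Where does the transition state lie? 38% of the stretch of the path in which the bonds change lies before the transition state.

How high is it? The climb to it comes out as a barrier of 13.2 kcal/mol in electronic energy above the complex of the two partners at B3LYP-D3(BJ)/def2-SVP in the gas phase. Beside this stands a barrier of 16.0 kcal/mol in electronic energy above the complex of the two partners at ωB97M-V/def2-TZVP//B3LYP-D3(BJ)/def2-SVP in the gas phase.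

Is this transition state early or late? Early or late is judged here by the bond orders: on average the two forming bonds have come 30% of their way at the transition state (early under 40%, late over 60%), which makes it early; the place on the way, in per cent of the stretch, is a second measure.

The same pairs, C2 with C9 and O4 with C5, are the ones to read at the next point. 97% of the way along the stretch of the path in which the bonds change, the electronic energy at B3LYP-D3(BJ)/def2-SVP in the gas phase lies 39.0 kcal/mol below the complex of the two partners; C2-C9 measures 1.57 Å (bond order 0.97), O4-C5 measures 1.50 Å (0.96). At 97% of that stretch the path is not yet at its end: the energy there lies 8.3 kcal/mol above the minimum at the product end of the path. The step carries a -47.3 kcal/mol reaction energy in electronic energy between the minima at the two ends of the path at B3LYP-D3(BJ)/def2-SVP in the gas phase.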